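When `[CH2:3]=[O+:1][O-:5]` meets `CC(=O)O[CH:4]=[C:2](C)C`, how high is the barrier for joining the acetoxy-bearing carbon to carbon, and how high for joining it to oxygen? Before any energy can answer that, the atoms have to be read. Of the reacting atoms, C3 is the methylene end, O1 the central oxygen with the positive formal charge, and O5 the terminal oxygen with the negative one. C4 bears the acetoxy group and a hydrogen, C2 bears two methyl groups, and a double bond joins the two.

Joining C4 to carbon gives `[CH2:3]=[O+:1][O-:5].CC(=O)O[CH:4]=[C:2](C)C>>CC(=O)O[C@@H:4]1[CH2:3][O:1][O:5][C:2]1(C)C`: C3-C4 forms and O5-C2 forms. Joining C4 to oxygen gives `[CH2:3]=[O+:1][O-:5].CC(=O)O[CH:4]=[C:2](C)C>>CC(=O)O[C@H:4]1[O:5][O:1][CH2:3][C:2]1(C)C`: C3-C2 forms and O5-C4 forms. In both, C3-O1 and C4-C2 drop to single bonds. The products, `CC(=O)O[C@@H]1COOC1(C)C` and `CC(=O)O[C@H]1OOCC1(C)C`, are each drawn with a ring of five atoms, two of them adjacent oxygens. Each orientation also goes by two names, endo and exo, and that makes four paths. What has to be known? How far the new bonds have come at each transition state, what each barrier is, and whether the calculation can separate endo from exo.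

Take the bonds. By bond order is meant the Wiberg bond order in the IAO basis, by charge the IAO charge, at B3LYP-D3(BJ)/def2-SVP. For the orientation with carbon, the two forming bonds have made 20% of their change in bond order on average at the transition state of the endo acetoxy-bearing carbon at carbon path, and the two forming bonds have made 19% of their change in bond order on average at the transition state of the exo acetoxy-bearing carbon at carbon path. For the orientation with oxygen, the two forming bonds have made 17% of their change in bond order on average at the transition state of the exo acetoxy-bearing carbon at oxygen path, and the two forming bonds have made 21% of their change in bond order on average at the transition state of the endo acetoxy-bearing carbon at oxygen path. Where does that place these saddle points along the way? The transition state is early in all four paths.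

With the transition states in hand, the barriers can be asked for. What follows is electronic energy at ωB97M-V/def2-TZVP on geometries from B3LYP-D3(BJ)/def2-SVP in the gas phase wherever nothing else is named, with each barrier counted from the separated molecules. Side by side, in rising order of the barrier in electronic energy above the separated molecules at ωB97M-V/def2-TZVP//B3LYP-D3(BJ)/def2-SVP in the gas phase: the exo acetoxy-bearing carbon at carbon path, -4.8 kcal/mol, and the endo acetoxy-bearing carbon at carbon path, -4.6 kcal/mol, about the same; the exo acetoxy-bearing carbon at oxygen path, -3.5 kcal/mol, and the endo acetoxy-bearing carbon at oxygen path, -2.9 kcal/mol, about the same. Can the two paths at carbon be told apart? The barrier in electronic energy above the separated molecules at ωB97M-V/def2-TZVP//B3LYP-D3(BJ)/def2-SVP in the gas phase of the exo acetoxy-bearing carbon at carbon path and that of the endo acetoxy-bearing carbon at carbon path lie 0.2 kcal/mol apart, which counts as about the same. In the calculation, the exo acetoxy-bearing carbon at carbon path and the endo acetoxy-bearing carbon at carbon path lie too close to name a winner. Across the fork in the exo shape, the barrier in electronic energy above the separated molecules at ωB97M-V/def2-TZVP//B3LYP-D3(BJ)/def2-SVP in the gas phase of the exo acetoxy-bearing carbon at carbon path lies 1.3 kcal/mol below that of the exo acetoxy-bearing carbon at oxygen path. The series as a whole shows a range of 1.9 kcal/mol between the lowest and the highest value of the barrier in electronic energy above the separated molecules at ωB97M-V/def2-TZVP//B3LYP-D3(BJ)/def2-SVP in the gas phase in the series.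

Do the products separate the paths? Counted to the product side, in rising order of the reaction energy in electronic energy between the separate, relaxed molecules of the two sides at ωB97M-V/def2-TZVP//B3LYP-D3(BJ)/def2-SVP in the gas phase: the endo acetoxy-bearing carbon at carbon path, -74.0 kcal/mol, and the endo acetoxy-bearing carbon at oxygen path, -74.0 kcal/mol, and the exo acetoxy-bearing carbon at carbon path, -74.0 kcal/mol, and the exo acetoxy-bearing carbon at oxygen path, -74.0 kcal/mol, about the same.

What, then, differs at the transition states? How evenly do the two forming bonds share the progress? In rising order of the synchronicity at the transition state: the endo acetoxy-bearing carbon at oxygen path, 0.79, and the exo acetoxy-bearing carbon at oxygen path, 0.79, about the same; the endo acetoxy-bearing carbon at carbon path, 0.85, and the exo acetoxy-bearing carbon at carbon path, 0.88, about the same. Bond by bond, C3-C4 and O5-C2 are about equally far along at the transition state of the exo acetoxy-bearing carbon at carbon path. And what does the terminal oxygen carry at these saddle points? The paths at carbon show a charge of -0.43 e on O5 at the transition state of the endo acetoxy-bearing carbon at carbon path and a charge of -0.43 e on O5 at the transition state of the exo acetoxy-bearing carbon at carbon path. The paths at oxygen show a charge of -0.44 e on O5 at the transition state of the exo acetoxy-bearing carbon at oxygen path and a charge of -0.46 e on O5 at the transition state of the endo acetoxy-bearing carbon at oxygen path.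

One check remains: what do the barriers come to with the method that made the geometries? The paths at carbon have a -7.5 kcal/mol barrier in electronic energy above the separated molecules at B3LYP-D3(BJ)/def2-SVP in the gas phase on the endo acetoxy-bearing carbon at carbon path and a -7.8 kcal/mol barrier in electronic energy above the separated molecules at B3LYP-D3(BJ)/def2-SVP in the gas phase on the exo acetoxy-bearing carbon at carbon path. The paths at oxygen have a -6.6 kcal/mol barrier in electronic energy above the separated molecules at B3LYP-D3(BJ)/def2-SVP in the gas phase on the exo acetoxy-bearing carbon at oxygen path and a -5.9 kcal/mol barrier in electronic energy above the separated molecules at B3LYP-D3(BJ)/def2-SVP in the gas phase on the endo acetoxy-bearing carbon at oxygen path.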